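Question: for the step `Br[C:8]([CH:2]=[CH2:9])=[CH2:5].COC(C[CH:7]=[O:3])OC>>COC(C[C@H:7]1[CH2:5][C:8](Br)=[CH:2][CH2:9][O:3]1)OC`, how high is the barrier, and what does the transition state look like?

Answer: The forecaster reasoned that nothing activates the carbonyl of the aldehyde, and it thought that the frontier orbitals of the two molecules should match poorly. The step drawn here, read from left to right, is a hetero-Diels-Alder reaction of a diene with a heterodienophile. Partner A is `[CH2:9]=[CH:2][C:8](=[CH2:5])Br`, which bears C2, C5, C8 and C9, and partner B is `COC(C[CH:7]=[O:3])OC`, which bears O3 and C7.

Reading the drawing, C5 and C9 are the two ends of the diene, while C7 and O3 are the two atoms of the carbonyl. The bond C5-C7 forms and the bond C9-O3 forms, so a six-membered ring closes. In that ring C8 still bears the bromine, and the chain with its two methoxy groups stands on C7. C8-C2 rises to a double bond, C5-C8 and C2-C9 each drop to a single bond, and C7-O3 drops to a single bond as well.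

The forecaster argued that no acid stands by to polarize the carbonyl. It reasoned that the poor orbital match should make the step costly, and that bringing two molecules together would add a further price in free energy. The forecaster judged that these two costs would fix the barrier.

For the lengths, the forecaster thought that the carbonyl carbon should carry the larger lobe of the acceptor orbital. It reasoned that C7 would be the softer electrophilic centre and that C5-C7 would form ahead of C9-O3. It argued that the hard oxygen would lag and that C9-O3 would stay long at the saddle point. The forecaster concluded that the transition state would stand near the middle of the path.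

Now the numbers, beginning with their convention. The setting, unless another is named: free energy (low modes after Grimme, 1 atm), ωB97M-V/def2-TZVP//B3LYP-D3(BJ)/def2-SVP, the gas phase, with a barrier measured from the separated molecules.

The separate molecules are the place to begin. Partner A brings the HOMO of partner A at -6.8 eV at B3LYP-D3(BJ)/def2-SVP and the LUMO of partner A at -1.3 eV at B3LYP-D3(BJ)/def2-SVP. Partner B brings the HOMO of partner B at -6.9 eV at B3LYP-D3(BJ)/def2-SVP and the LUMO of partner B at -0.8 eV at B3LYP-D3(BJ)/def2-SVP. Across the pair, the gap from the HOMO of partner A to the LUMO of partner B at B3LYP-D3(BJ)/def2-SVP, 6.0 eV, is larger than the gap from the HOMO of partner B to the LUMO of partner A at B3LYP-D3(BJ)/def2-SVP, 5.6 eV.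

The two ends of the step are linked by a reaction energy that comes to -9.7 kcal/mol between the separate, relaxed molecules of the two sides, in free energy (low modes after Grimme, 1 atm) at ωB97M-V/def2-TZVP//B3LYP-D3(BJ)/def2-SVP in the gas phase.

How high is the saddle point? Keeping the structures of the saddle point and of the minima on both sides as B3LYP-D3(BJ)/def2-SVP gave them, the barrier in free energy (low modes after Grimme, 1 atm) above the separated molecules in the gas phase is 34.8 kcal/mol at B3LYP-D3(BJ)/def2-SVP, 40.0 kcal/mol at M06-2X/def2-TZVP, 34.9 kcal/mol at PBE0-D3(BJ)/def2-TZVP, 38.1 kcal/mol at ωB97X-D/def2-SVP and 39.9 kcal/mol at ωB97M-V/def2-TZVP. The blind forecast of 37.0 kcal/mol for the barrier in free energy (low modes after Grimme, 1 atm) above the separated molecules at ωB97M-V/def2-TZVP//B3LYP-D3(BJ)/def2-SVP in the gas phase was 2.9 kcal/mol too low.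

A continuum treatment of the medium is the next check on that climb. At B3LYP-D3(BJ)/def2-SVP, in electronic energy, a conductor-like polarizable continuum model of acetonitrile in place of the gas phase raises the barrier, counted from the separated molecules, by 1.4 kcal/mol. At B3LYP-D3(BJ)/def2-SVP, in electronic energy, the SMD (solvation model based on density) continuum model of acetonitrile in place of the gas phase moves the barrier, counted from the separated molecules, by 0.8 kcal/mol: the two values count as about the same.

Now for the geometry of the saddle point, which is endo, with the reacting atoms in a ring of six. Take the carbon-carbon contact to begin with. The optimised structure has C5-C7 measuring 2.04 Å at the transition state; the forecast of 2.05 Å for C5-C7 was 0.01 Å too long, which counts as a hit. The carbon-oxygen contact is the second distance to read, and the same structure has C9-O3 measuring 2.04 Å. The forecast of 2.35 Å for C9-O3 was 0.31 Å too long. In the product the two new bonds show C5-C7 measuring 1.54 Å at the product end of the path and C9-O3 measuring 1.41 Å.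

Bond orders come next. Charges are IAO charges and bond orders are Wiberg bond orders in the IAO basis, at B3LYP-D3(BJ)/def2-SVP. The saddle point carries C5-C7 with a bond order of 0.46 at the transition state and C9-O3 with a bond order of 0.35. Along the diene chain it has C8-C2 with a bond order of 1.39, C5-C8 with a bond order of 1.40 and C2-C9 with a bond order of 1.49. The carbonyl stands at C7-O3 with a bond order of 1.43.

How far have the two forming bonds come? C5-C7 stands at 47% of its change in bond order, and C9-O3 stands at 35% of its change in bond order. The two forming bonds have made 41% of their change in bond order on average, and the structure has a synchronicity of 0.85 at the transition state. The path has a single stage. The blind forecast that the transition state would be central holds: the transition state is central.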